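The question: for the step `C1CC1/[C:8](=[CH:1]\COC[CH:2]=[CH2:6])[CH:9]=[CH2:7]>>C1CC1[C:8]1=[CH:9][CH2:7][CH2:6][C@H:2]2COC[C@@H:1]21`, which bonds change, where does the transition state lie, and how high is the barrier?

A cyclopropyl group stands on C8. C8 is double-bonded to C1 and single-bonded to C9, and C9 carries the terminal carbon C7 through a double bond. These four carbons, C7, C9, C8 and C1, make up the diene. C2 and C6 make up the alkene, with C6 as its methylene end. A three-atom tether of one methylene, the ether oxygen and a second methylene joins C1 to C2.

Two bonds form: C1-C2 and C7-C6. C8-C9 rises to a double bond, while C1-C8, C9-C7 and C2-C6 each drop to a single bond. The drawn product has a six-membered ring of carbons fused to a five-membered ring that holds the ether oxygen.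

As drawn, from left to right, this step is an intramolecular Diels-Alder reaction.

The forecaster reasoned that neither the diene nor the alkene was strongly activated. The cyclopropyl group was thought to be only a mild donor. It expected one stage and a central transition state since no strong donor-acceptor pairing was at hand. The forecaster argued that the short tether kept C1 and C2 close and that C1 was the more nucleophilic terminus, so C1-C2 should change before C7-C6. The forecaster expected the barrier of an unactivated pair, trimmed by the mild donor.

Now follow the path. Unless the sentence names something else, read every energy as electronic energy at B3LYP-D3(BJ)/def2-SVP in the gas phase and every barrier as measured from the minimum at the reactant end of the path. By bond order is meant the Wiberg bond order in the IAO basis, by charge the IAO charge.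

Where does the transition state lie? The transition state comes at 45% of the stretch of the path in which the bonds change. For the forming bonds C1-C2 and C7-C6, 45% into the stretch of the path in which the bonds change, the electronic energy at B3LYP-D3(BJ)/def2-SVP in the gas phase stands at 19.6 kcal/mol above the minimum at the reactant end of the path; C1-C2 is 2.19 Å long (bond order 0.34), C7-C6 is 2.32 Å long (0.34). The blind forecast that the transition state would be central does not hold: at the transition state the two forming bonds stand, on average, at 34% of their change in bond order; under 40% counts as early and over 60% as late, so it is early; the per cent of the stretch measures something else, the place on the way.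

For the height of the climb, the calculation gives a barrier that comes to 23.8 kcal/mol above the minimum at the reactant end of the path, in electronic energy at ωB97M-V/def2-TZVP//B3LYP-D3(BJ)/def2-SVP in the gas phase. Alongside it stands a barrier that comes to 19.6 kcal/mol above the minimum at the reactant end of the path, in electronic energy at B3LYP-D3(BJ)/def2-SVP in the gas phase. The blind forecast of 24.0 kcal/mol for the barrier in electronic energy above the minimum at the reactant end of the path at B3LYP-D3(BJ)/def2-SVP in the gas phase proved 4.4 kcal/mol too high.

Do C1-C2 and C7-C6 change together or one after the other? The blind forecast that C1-C2 would change before C7-C6 along the path does not hold: along the path C7-C6 and C1-C2 change together. In the computed profile, C1-C2 is half changed at 55% of the stretch of the path in which the bonds change, and C7-C6 is half changed at 55% of that stretch. As for the form of the path, the blind forecast that the path would run in one stage holds: the path runs in one stage.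

Then, for C1-C2 and C7-C6 once more, 73% into the stretch of the path in which the bonds change, the electronic energy at B3LYP-D3(BJ)/def2-SVP in the gas phase stands at 4.4 kcal/mol above the minimum at the reactant end of the path; C1-C2 is 1.89 Å long (bond order 0.75), C7-C6 is 1.99 Å long (0.78).

From the point at 73% of that stretch the energy has 42.4 kcal/mol yet to fall to the minimum at the product end of the path. The step has a reaction energy of -38.0 kcal/mol between the minima at the two ends of the path, in electronic energy at B3LYP-D3(BJ)/def2-SVP in the gas phase.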